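Which bonds change when this peroxy acid hands an oxygen to this alkene, and how high is the barrier?

Start from the drawing, `O=C/[CH:7]=[CH:5]/C(F)(F)F.C[C:10](=[O:6])[O:8][OH:4]>>O=C[C@@H:7]1[C@@H:5](C(F)(F)F)[O:4]1.C[C:10]([OH:6])=[O:8]`, and read the groups off it. The alkene has two reacting carbons. C7 carries a hydrogen and the formyl group, and C5 carries a hydrogen and the trifluoromethyl group, so each end of the double bond has one substituent. The formyl carbon is bonded directly to C7, and the three fluorines are on the carbon bonded to C5. In the peroxy acid, O4 carries H4 and is bonded to O8; O8 is bonded to C10; and C10 carries the methyl group and the carbonyl oxygen O6. So the chain runs H4, O4, O8, C10, O6, and O6 is the atom that ends up holding the former H4.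

Now walk through the changes, atom by atom. O4 is the oxygen that passes over to the alkene. C7-O4 forms and C5-O4 forms, so a three-membered ring closes from C7, C5 and O4. C7-C5 drops to a single bond. The formyl and trifluoromethyl groups stay where they were, on C7 and C5. O4 keeps neither of its old partners: O4-O8 breaks and O4-H4 breaks. H4 goes to the carbonyl oxygen, where H4-O6 forms. Around C10 the two oxygens trade roles: C10-O6 drops to a single bond, O8-C10 rises to a double bond, and the acid on the right has O6 as its hydroxyl oxygen and O8 as its carbonyl oxygen. All of this belongs to the same step, with three bonds forming and two breaking, and the pair of reactants goes over to an epoxide and acetic acid.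

What remains is the height of this one saddle point. No structure was relaxed in a solvent: each number there rests on single points at the gas-phase geometries and is set against the gas phase; energies are electronic, at B3LYP-D3(BJ)/def2-SVP, the barrier counted from the complex of the two partners; 0.5 kcal/mol or less counts as about the same. For the transfer of O4 to C7 and C5, the calculation finds a barrier of 25.7 kcal/mol in the gas phase. For acetonitrile, the conductor-like model lowers the barrier by 1.3 kcal/mol; SMD lowers it by 0.5 kcal/mol: the second counts as about the same as in the gas phase. For toluene, the conductor-like model lowers the barrier by 0.7 kcal/mol; SMD lowers it by 0.1 kcal/mol: the second counts as about the same as in the gas phase. Of the two solvents in the conductor-like model, acetonitrile gives the lower barrier, by 0.6 kcal/mol. By charge is meant the IAO charge. The named atoms are, as drawn, the alkene carbons C7 and C5, the peroxide oxygens O4 and O8, the acid hydrogen H4, and the carbonyl carbon C10 with its oxygen O6, and at them C7-O4, C5-O4 and H4-O6 form, O4-H4 and O4-O8 break, O8-C10 rises to a double bond, and C7-C5 and C10-O6 drop to single bonds. At the transition state the named atoms bear about as much charge, signs aside, as at the reactant end of the path. Take 100 steps computed alike whose named atoms bear about as much charge, signs aside, at the transition state: acetonitrile in the conductor-like model lowers the barrier in 51 of them, leaves it about the same in 33 and raises it in 16; this step is among the 51 with the lower barrier; in SMD acetonitrile leaves this step's barrier about the same.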